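Let us draw two lines on the whiteboard and read them slowly. Up here goes `N#C[C@H]1C[C@@H]2[N:6]1[CH2:10]2>>N#C[C@H]1C[C@@H]2[NH+:6]1[CH-:10]2`, and we call it the first reaction; underneath goes `[H]/N=[C:1](CC(C)C)\[C:5](C)=[N:3]\[H]>>[H]/N=[C:1](CC(C)C)\[NH+:3]=[C-:5]\C`, and we call it the second reaction. They share no molecule, and we take them one at a time.

We start with the upper line. What goes in is `N#C[C@H]1C[C@@H]2[N:6]1[CH2:10]2`, a bicycle of five ring atoms. A four-membered ring with one nitrogen is fused to a three-membered ring, and the two rings share the nitrogen and the carbon next to it. A cyano group stands on the carbon of the four-membered ring that flanks the nitrogen on its other side. The nitrogen is N6: all three of its bonds go to carbon, and it bears no hydrogen. C10 is the methylene carbon of the three-membered ring, bonded to N6 and to the shared carbon, and H10 is one of its two hydrogens.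

Two bonds change. C10-H10 breaks, and N6-H10 forms. H10 goes from a carbon to the nitrogen right beside it. Every ring bond is drawn as it was, and the cyano group is untouched. What comes out is `N#C[C@H]1C[C@@H]2[NH+:6]1[CH-:10]2`: N6 now has four bonds and a formal positive charge, C10 keeps one hydrogen and carries a formal negative charge, and the two charged atoms are direct neighbours in the same ring. What is new at the end is a nitrogen-hydrogen bond and a pair of opposite formal charges; the molecule as a whole is neutral at both ends. What does the calculation make of the hop of H10?

The level is ωB97M-V/def2-TZVP on geometries from B3LYP-D3(BJ)/def2-SVP in the gas phase throughout; each barrier is counted from the minimum at the reactant end of the path. A frequency calculation at B3LYP-D3(BJ)/def2-SVP gives the zero-point and thermal terms; the temperature is 298.15 K. The barrier of the first reaction, kind by kind, in kcal/mol: 67.7 (electronic energy), 64.1 (with zero-point energy), 64.2 (enthalpy), 64.1 (free energy, harmonic, 1 atm), 64.1 (free energy, low modes after Grimme, 1 M).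

Now the lower line. What goes in is `[H]/N=[C:1](CC(C)C)\[C:5](C)=[N:3]\[H]`, an open chain. Two imine groups stand side by side: C1 and C5 are joined by a single bond, and each is doubly bonded to a nitrogen that bears one hydrogen. C1 carries an isobutyl group. C5 carries a methyl group, and its imine nitrogen is N3. The nitrogen on C1 has no label and stays on C1 throughout.

Here C1-C5 breaks and C1-N3 forms. C1, with its isobutyl group and its own imine nitrogen, leaves C5 and lands on N3, the atom next door. Three atoms take part, C1, N3 and C5, and at the saddle point they form a ring of three atoms. N3 and C5 are drawn with a double bond between them on both sides of the arrow. What comes out is `[H]/N=[C:1](CC(C)C)\[NH+:3]=[C-:5]\C`: N3 now stands between C1 and C5 in the chain, keeps its hydrogen and has a formal positive charge, while C5 has N3 and its methyl group as its two neighbours and has a formal negative charge. Every hydrogen stays on the atom where it started.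

From electronic energy to free energy, the second reaction's barrier in kcal/mol reads 67.9 (electronic energy), 65.6 (zero-point energy added), 65.4 (enthalpy), 66.0 (free energy, harmonic, 1 atm), 65.8 (free energy, low modes after Grimme, 1 M). From 1 atm to 1 M neither free-energy barrier moves: in each reaction one species becomes one saddle point. The low modes' treatment after Grimme moves the first reaction's barrier by 0.0 and the second's by -0.2 kcal/mol in the last step, apart from the standard state.

Reading the lists of changing bonds, one or more of the bonds that form or break in the first reaction end at a hydrogen atom, in the second reaction none does; both start from one molecule and end as one. The drawings show other likenesses. In each, something moves from one atom to that atom's direct neighbour, one bond is given up and one is made, and a molecule drawn with no formal charges ends with a positive nitrogen next to a negative carbon. They show differences too. The upper molecule is a fused bicycle with a cyano group; the lower one is an open chain with two imine groups and two alkyl groups. What travels in the upper line is a single hydrogen atom; in the lower line it is a carbon with all that it bears. We also count the bonds to hydrogen off the board. The bicycle has six, and C10-H10, the bond that breaks, is one of them. The chain has fourteen, and each of them is drawn the same on both sides of its arrow.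

For the hydrogen hop and the carbon migration side by side, the two barriers, within 1.0 kcal/mol of each other in electronic energy, lie 1.7 kcal/mol apart in free energy (low modes after Grimme, 1 M), the second reaction's the higher. Between the bicycle and the chain, zero-point energy shifts the first reaction's barrier by -3.6 and the second reaction's by -2.3 kcal/mol; 1.3 kcal/mol lies between the two steps, and the lower one is the first reaction's. With the hydrogens counted off the board in mind, the first reaction has six modes above 2,500 cm-1 in the reactant and five at the saddle point; the second has fourteen and fourteen; in both the first count equals the number of bonds to hydrogen atoms. Split along the same line, hydrogen stretches on one side and the rest on the other, the modes above 2,500 cm-1 move the first reaction's barrier by -4.7 and the second's by -0.4 kcal/mol: the first reaction's part is the lower by 4.3 kcal/mol; all other modes together move the first's by +1.1 and the second's by -1.9 kcal/mol. The zero-point step is the lower where a hydrogen is among the atoms whose bonds form or break, as in 79 of 100 pairs of this kind. The modes above 2,500 cm-1 are the stretches of the bonds to hydrogen; in the first reaction the one such bond that breaks has no stretch of that kind at the saddle point: it has become the motion over the barrier, which carries no zero-point energy: so the first reaction's barrier with zero-point energy falls. Among its relatives, -3.6 kcal/mol is the first reaction's zero-point step; the 624 reactions from one molecule, where a hydrogen goes from carbon to nitrogen, have a median of -3.9, with the first tenth at -4.9 and the last at -3.1 kcal/mol: it lies between the two tenths. Likewise for the carbon migration, the second reaction's zero-point step, -2.3 kcal/mol, lies between the first and the last tenth of the 665 reactions from one molecule with no hydrogen among the atoms whose bonds form or break, whose changing bonds close a ring of three: median -1.8, first and last tenth -2.6 and -1.0 kcal/mol.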